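Which bonds are gone and which are new in this step, between which labelled atoms, and what sits at those atoms? The drawing `c1ccc(O[C:4]2=[CH:8][C@@H:9]3CC[C@H:2]2[C:3]3=[O:7])cc1>>[O+:7]#[C-:3].c1ccc(O[C:4]2=[CH:2]CC[CH:9]=[CH:8]2)cc1` puts a phenoxy group on C4 and a carbonyl group, C3 with O7, between the ring carbons C2 and C9. As drawn, from left to right, this step is a cheletropic loss of carbon monoxide from a cyclic ketone to a diene.

The reactant `[O:7]=[C:3]1[C@@H:2]2CC[C@H:9]1[CH:8]=[C:4]2Oc1ccccc1` is a bicyclic ketone. Its ring of six carbons holds C2, C4, C8, C9 and two methylene groups, and C3 bridges that ring from C2 to C9. C4 and C8 carry the double bond of the ring. C4 bears the ether oxygen of the phenoxy group and carries no hydrogen, while C2, C8 and C9 each bear one hydrogen. C2 and C9 each have a methylene neighbour, and these two methylene groups are bonded to each other. The partners of C3 are C2, C9 and O7.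

Two molecules stand on the product side. One is carbon monoxide `[C-:3]#[O+:7]`, in which a triple bond joins C3 and O7, with a formal negative charge on C3 and a formal positive charge on O7. The other is the diene `[CH:9]1=[CH:8][C:4](Oc2ccccc2)=[CH:2]CC1`, a single ring of six carbons. C9-C3 breaks and C2-C3 breaks, and these are the two bonds that held C3 in the ketone. C9-C8 rises to a double bond, and C4-C2 rises to a double bond. C8-C4 drops to a single bond, and it links the two double bonds of the diene.

One set of geometries, optimised at B3LYP-D3(BJ)/def2-SVP, serves both levels; the comparison is of electronic energies in the gas phase; reaction energies are differences between the separate, relaxed molecules of the two sides. This step's reaction energy reads 9.4 kcal/mol at B3LYP-D3(BJ)/def2-SVP and 6.8 kcal/mol at ωB97M-V/def2-TZVP, a shift of -2.6 kcal/mol. Over 454 counted steps of this class, the median shift is -4.6 kcal/mol, with eight of ten between -6.5 kcal/mol and -3.4 kcal/mol; this step, one of those counted, lies over that span. Given a further step of the class, take 4.6 kcal/mol off the value at B3LYP-D3(BJ)/def2-SVP, and the result estimates that step's reaction energy at ωB97M-V/def2-TZVP; 1.9 kcal/mol is the margin (how far that span reaches from its median); what the margin covers is the shift's spread among the counted steps, not the error of either level. On this step: 9.4 kcal/mol less 4.6 kcal/mol gives 4.8 kcal/mol, against 6.8 kcal/mol at ωB97M-V/def2-TZVP, a gap of 2.0 kcal/mol, outside the margin.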